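`COc1ccc([C:9]#[N+:3][N-:8]C)cc1.C[C:4]#[CH:5]`

What does moving from a methyl group to a methoxy group on C4 do to this ring closure?

I start with the methyl member, drawn with its labels: `COc1ccc([C:9]#[N+:3][N-:8]C)cc1.C[C:4]#[CH:5]>>COc1ccc(-[c:9]2[n:3][n:8](C)[cH:5][c:4]2C)cc1`. I read it atom by atom. C9 carries the aryl ring and is joined to N3. N3 is joined to N8, and N8 carries a methyl group. The aryl ring has a methoxy group of its own, and that one stays the same throughout. The other reactant is the alkyne `[CH:5]#[C:4]C`. Its C4 bears the methyl group and its C5 bears a hydrogen. Two bonds must form: C9-C4 and N8-C5. The product `COc1ccc(-c2nn(C)cc2C)cc1` holds a five-membered ring.

Now the methoxy member: `COc1ccc([C:9]#[N+:3][N-:8]C)cc1.CO[C:4]#[CH:5]>>COc1ccc(-[c:9]2[n:3][n:8](C)[cH:5][c:4]2OC)cc1`. I compare the two drawings. The oxygen of a methoxy group now stands on C4, where the methyl group stood. Everything else is unchanged. C4 gains a bond in this step. The change therefore sits directly on a reacting atom, and C5 lies next to it.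

That leaves me with four questions. What happens to the barrier? What happens to the bond at C4? What happens to the bond at C5? Where does each path end?

I take the barrier now, and for that I need the convention. The level is ωB97M-V/def2-TZVP//B3LYP-D3(BJ)/def2-SVP in the gas phase and the energies are given in electronic energy, unless something else is named; a barrier is counted from the complex of the two partners. In the calculation, from the methyl member to the methoxy member the barrier in electronic energy above the complex of the two partners at ωB97M-V/def2-TZVP//B3LYP-D3(BJ)/def2-SVP in the gas phase goes down by 2.5 kcal/mol, from 13.7 kcal/mol to 11.2 kcal/mol.

Next I look at the two transition states side by side. I begin with the bond at C4, the atom that carries the change. That bond is C9-C4. In the optimised structures, C9-C4 at the transition state of the methyl member, 2.40 Å, is longer than that bond at the transition state of the methoxy member, 2.34 Å.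

Then I move one atom along the alkyne, to C5. Its new bond runs to N8. In the same structures, N8-C5 at the transition state of the methoxy member, 2.49 Å, is longer than that bond at the transition state of the methyl member, 2.34 Å.

Distances are one measure, and bond orders are another. By bond order is meant the Wiberg bond order in the IAO basis, at B3LYP-D3(BJ)/def2-SVP. How far have the two forming bonds come? As computed, the mean share of their change in bond order that the two forming bonds have made at the transition state of the methyl member, 16%, and that at the transition state of the methoxy member, 15%, are about the same. For the place on the path, the transition state is early in both members.

I now check each member on its own. Is one of its two bonds further along? N8-C5 and C9-C4 are about equally far along at the transition state of the methyl member, and at the transition state of the methoxy member, C9-C4 and N8-C5 are about equally far along.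

How evenly do the two bonds change? The synchronicity at the transition state of the methoxy member, 0.88, is smaller than that at the transition state of the methyl member, 1.00.

I still need the far end of each path. From the computed minima, the reaction energy in electronic energy between the minima at the two ends of the path at ωB97M-V/def2-TZVP//B3LYP-D3(BJ)/def2-SVP in the gas phase for the methoxy member, -112.2 kcal/mol, is lower than that for the methyl member, -105.3 kcal/mol.

One question remains. Which distance at the transition state goes along with the barrier in this pair?

In this pair the lower barrier in electronic energy above the complex of the two partners at ωB97M-V/def2-TZVP//B3LYP-D3(BJ)/def2-SVP in the gas phase goes with the longer N8-C5 distance at the transition state.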